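I read the groups off the drawing: `C[C:1](=[C:8](N)N)/[CH:3]=[C:6](/C)O>>C[C:1]1=[CH:3][C:6](C)(O)[C:8]1(N)N`. C8 carries two amino groups. C1, its neighbour, carries a methyl group and is joined to C8 by a double bond. C3 carries a single hydrogen and links C1 to C6. C6 carries a methyl group and a hydroxyl group and is joined to C3 by a double bond. That gives me an open chain of four carbons, C8, C1, C3, C6, with a double bond at each end and a single bond in the middle.

Now the right side. C8 and C6 are bonded there, so the chain has closed into a ring of four carbons. C8 keeps both amino groups. C6 keeps its methyl and its hydroxyl. C1 keeps its methyl, C3 its hydrogen. No hydrogen changes place.

I list the bond changes. C8-C6 forms, and it is the one new bond. C8-C1 drops to a single bond. C1-C3 rises to a double bond. C6-C3 drops to a single bond.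

That leaves me with open questions. Where on the path does the transition state lie? How high is the barrier? How many stages does the path have? How does the ring compare in energy with the open chain?

I need my terms settled. By bond order is meant the Wiberg bond order in the IAO basis, by charge the IAO charge. Energies are given in electronic energy at B3LYP-D3(BJ)/def2-SVP in the gas phase, unless something else is named, and a barrier is counted from the minimum at the reactant end of the path.

I walk the path now. I keep my eye on the gap between C8 and C6. In the calculation, at 27% of the stretch of the path in which the bonds change the electronic energy at B3LYP-D3(BJ)/def2-SVP in the gas phase is 48.7 kcal/mol above the minimum at the reactant end of the path, with C8-C6 at 2.39 Å (bond order 0.22).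

Next I look for the top of the path. The transition state lies at 43% of the stretch of the path in which the bonds change. Judged by how far the bond changes have come, the transition state is early. Crossing that saddle point costs a 51.5 kcal/mol barrier in electronic energy above the minimum at the reactant end of the path at B3LYP-D3(BJ)/def2-SVP in the gas phase. Beside it I set a 50.8 kcal/mol barrier in electronic energy above the minimum at the reactant end of the path at ωB97M-V/def2-TZVP//B3LYP-D3(BJ)/def2-SVP in the gas phase.

I turn to the new bond alone. C8-C6 is half changed at 51% of the stretch of the path in which the bonds change.

Now I count the stages. The path runs in one stage.

I go on toward the ring side and stay with the same pair of atoms. On that side of the top, at 98% of the stretch of the path in which the bonds change the electronic energy at B3LYP-D3(BJ)/def2-SVP in the gas phase is 30.3 kcal/mol above the minimum at the reactant end of the path, with C8-C6 at 1.70 Å (bond order 0.83). The point at 98% of that stretch is not the path's end: its energy stands 13.9 kcal/mol above the minimum at the product end of the path. For the whole step I have a reaction energy in electronic energy between the minima at the two ends of the path at B3LYP-D3(BJ)/def2-SVP in the gas phase that comes to 16.4 kcal/mol.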